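Let me begin with what the forecaster had in front of it. It could see the structures, the level, the medium and the bonds that change. Every number of the calculation stayed hidden from it. I start from the same place, with the reaction as drawn: `C[c:1]1[n:8][n:3](-c2ccoc2)[c:5](=O)[o:6]1>>C[C:1]#[N+:8][N-:3]c1ccoc1.O=[C:5]=[O:6]`. As drawn, from left to right, this step is a loss of carbon dioxide from a 1,3,4-oxadiazol-2(3H)-one to a nitrile imine. The ring of the reactant has five members. A methyl group is bonded to C1, and a furyl ring is bonded to N3. C5 bears the carbonyl oxygen, and O6 links C5 to C1. Two bonds break, C1-O6 and N3-C5. C5 and O6 end up in carbon dioxide. C1, N8 and N3 end up in the nitrile imine. One molecule becomes two.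

Now the forecaster's line of thought. The forecaster reasoned that carbon dioxide would be a gain but that the nitrile imine would cost more. It concluded that the step would be uphill overall. It concluded that the transition state should be late. The forecaster argued that the methyl group on C1 would help the positive character developing at C1 and N8. It concluded that C1-O6 should break further ahead. The forecaster reasoned that the furyl group on N3 would spread the negative charge gathering there. That should ease the break of N3-C5, but that bond would not have to lead. It expected both bonds to be mostly broken at the transition state. It expected C1-O6 to be the longer of the two. The forecaster reasoned that the methyl and furyl groups would each lower the barrier somewhat. It guessed one figure for that barrier and one length for each breaking bond.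

Now I turn to the calculation and take one thing at a time. I start with the carbon-oxygen bond in the ring. The optimised ring has C1-O6 measuring 1.36 Å at the reactant end of the path. The saddle point has C1-O6 measuring 2.40 Å at the transition state. The forecast of 2.05 Å for C1-O6 is 0.35 Å shorter than the calculated value.

Next comes the carbon-nitrogen bond. The ring has N3-C5 measuring 1.38 Å at the reactant end of the path. The saddle point has N3-C5 measuring 1.71 Å at the transition state. The forecast of 1.95 Å for N3-C5 is 0.24 Å longer than the calculated value.

I stay at the saddle point. It carries a single imaginary frequency of 288i cm-1. What does that mode do to the two breaking bonds? Of the stretching of the two breaking bonds in the imaginary mode, C1-O6 makes up 68%.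

Now the bonds themselves. Charges are IAO charges and bond orders are Wiberg bond orders in the IAO basis, at B3LYP-D3(BJ)/def2-SVP. I read C1-O6 with a bond order of 0.12 at the transition state and N3-C5 with a bond order of 0.57. C1-O6 has covered 88% of the way to its product bond order. N3-C5 has covered 51% of the way to its product bond order. How far has the pair come? The two breaking bonds have made 70% of their change in bond order on average. The blind forecast that the transition state would be late holds: the transition state is late.

What about the sequence of events? Along the path C1-O6 changes before N3-C5. And the shape of the path? The path has a single stage.

Three more bonds are worth a look at this point. The saddle point holds C1-N8 with a bond order of 2.24 at the transition state, C5-O6 with a bond order of 1.60 and N8-N3 with a bond order of 1.25.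

One atom still deserves a check. The ring starts with O6 with a charge of -0.30 e at the reactant end of the path, and the saddle point has O6 with a charge of -0.51 e at the transition state.

The energy comes at the end. Energies are given in free energy (low modes after Grimme, 1 atm) at M06-2X/def2-TZVP//B3LYP-D3(BJ)/def2-SVP in the gas phase, unless something else is named, and a barrier is counted from the reactant at its lowest located minimum. For the whole step, the calculation gives a reaction energy of 32.5 kcal/mol in free energy (low modes after Grimme, 1 atm) between the separate, relaxed molecules of the two sides at M06-2X/def2-TZVP//B3LYP-D3(BJ)/def2-SVP in the gas phase. The climb to the saddle point comes out as a barrier of 53.9 kcal/mol in free energy (low modes after Grimme, 1 atm) above the reactant at its lowest located minimum at M06-2X/def2-TZVP//B3LYP-D3(BJ)/def2-SVP in the gas phase. The blind forecast of 39.0 kcal/mol for the barrier in free energy (low modes after Grimme, 1 atm) above the reactant at its lowest located minimum at M06-2X/def2-TZVP//B3LYP-D3(BJ)/def2-SVP in the gas phase lies 14.9 kcal/mol under the calculated value.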